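`C[N:1]=[N+:3]=[N-:2].C[C:7](C)=[CH2:9]>>C[N:1]1[N:3]=[N:2][CH2:9][C:7]1(C)C`

`C=C[N:1]=[N+:3]=[N-:2].C[C:7](C)=[CH2:9]>>C=C[N:1]1[N:3]=[N:2][CH2:9][C:7]1(C)C`

As drawn, from left to right, either reaction is a 1,3-dipolar cycloaddition of an azide to an alkene.

The single change between the two structures lies on N1: the methyl member carries a methyl group there, and the vinyl member a vinyl group bound through one of its carbons. In each member one molecule is an organic azide, a chain of three nitrogens, N1, N3 and N2, with a formal positive charge on N3 and a formal negative charge on N2. The other molecule, the same in both members, is isobutene: C7 bears two methyl groups, and C9 is the terminal methylene, joined to C7 by a double bond. Two bonds form in both members, N1-C7 and N2-C9. C7-C9 drops to a single bond, and N1-N3 drops to a single bond; N3-N2 is drawn double on both sides. N1 is an atom that gains a bond, and the changed group sits directly on it. The double bond of the vinyl group stands unchanged in the product. Each product is a triazoline, a five-membered ring of N1, N3, N2, C9 and C7, with two methyl groups on C7 and the varied group on N1.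

Both kinds of energy rest on the geometries computed at B3LYP-D3(BJ)/def2-SVP, and the harmonic frequencies are computed there too; the level and the medium stay the same throughout: B3LYP-D3(BJ)/def2-SVP, in the gas phase; no lower barrier is named where the two lie within 1.0 kcal/mol; a barrier means, for both members, the height above the separated molecules; the free energies are for 298.15 K, each molecule taken as an ideal gas at 1 atm; two freely moving molecules have become one body at the saddle point, which trades translation and rotation for vibration, and the free energy counts this trade where the electronic energy does not. In electronic energy one finds a barrier of 14.8 kcal/mol for the methyl member and of 13.8 kcal/mol for the vinyl member; the gap, 1.0 kcal/mol, is too close to call. The methyl member's barrier stands at 27.9 kcal/mol and the vinyl member's at 25.6 kcal/mol in free energy: the vinyl member has the lower barrier, by 2.3 kcal/mol. The barriers move by +13.1 kcal/mol for the methyl member and by +11.8 kcal/mol for the vinyl member between electronic energy and free energy; with its sign, as the vinyl member's barrier less the methyl member's, the gap reads -1.0 kcal/mol and then -2.3 kcal/mol: a move of 1.3 kcal/mol. For the 490 pairs counted in this class, which 505 reactions make up, barriers move by 13.8 kcal/mol in the median, gaps by 0.5 kcal/mol, each taken without its sign; in eight of ten pairs the gap moves by 1.0 kcal/mol at most; where the gap is called in electronic energy, in 278 pairs, the order holds in free energy in 222, turns in none and is too close to call in 56; the count takes in this pair too. If a further pair of this class is in question, carry the gap over from electronic energy to free energy unchanged and allow 1.0 kcal/mol, which covers eight cases of ten; against a gap's 0.5 kcal/mol, a barrier's own median move is 13.8 kcal/mol: twice as much or more; none of these numbers says how accurate the harmonic treatment is. This pair's gap moves by 1.3 kcal/mol, beyond the allowance of 1.0 kcal/mol; too close to call in electronic energy, the pair's order is called in free energy: the vinyl member has the lower barrier.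

How often such an estimate holds was counted on some computed cases of the class; for further cases it may hold less often.

Outside that comparison, on the same geometries, the more reliable ωB97M-V/def2-TZVP gives electronic barriers of 21.1 kcal/mol for the methyl member and 20.9 kcal/mol for the vinyl member.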